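Notes to self on this step. `CO[N:9]([CH:7]=O)[NH2:1]` has a methoxy group and a formyl group on N9, and the neighbouring N1 carries H1 and one more hydrogen. C7 is the formyl carbon, bonded to N9 and to the carbonyl oxygen. The other molecule, `[CH2:3]=[CH2:2]`, has only hydrogens on C2 and C3.

The reaction as drawn: `[CH2:3]=[CH2:2].CO[N:9]([CH:7]=O)[NH2:1]>>[H]/[N:1]=[N:9]\OC.O=[CH:7][CH2:2][CH3:3]`.

Reading across, C3-H1 forms and C2-C7 forms, H1-N1 breaks and C7-N9 breaks, N9-N1 rises to a double bond and C2-C3 drops to a single bond. So H1 goes to C3 and the formyl group goes to C2, and C3, H1, N1, N9, C7 and C2 make up a ring of six atoms at the transition state.

The forecaster pictured a concerted group transfer through that ring. It reasoned that neither the methoxy group nor the carbonyl would activate the alkene. The forecaster reasoned that nothing would lower the barrier beyond the cyclic arrangement itself. It argued that breaking an amide-type carbon-nitrogen bond would be costly and that the new carbon-carbon bond would join an electron-poor formyl carbon to a neutral alkene carbon. The forecaster expected H1-N1 to stretch first, with H1 on its way to C3 before C2-C7 had got far. It reasoned that H1 was light and relatively acidic, and that the nitrogen lone pairs would push toward the new double bond. C2-C7 should then close as C7-N9 let go. The forecaster concluded that one transition state would sit over a path with two distinct stages, a hydrogen stage and then a carbon stage. It judged that the transition state would be central, with the gain from the nitrogen-nitrogen double bond set against the cost of the carbon-nitrogen bond.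

Now the calculation. For the numbers, energies are given in electronic energy at B3LYP-D3(BJ)/def2-SVP in the gas phase, unless something else is named, and a barrier is counted from the complex of the two partners. On the bonds, the charges are IAO charges and the bond orders are of Wiberg's kind, in the IAO basis.

Watch H1 and its two bonds, C3-H1 and H1-N1, along with the two bonds at C7: at 1% of the stretch of the path in which the bonds change the electronic energy at B3LYP-D3(BJ)/def2-SVP in the gas phase is 18.3 kcal/mol above the complex of the two partners, with C3-H1 at 1.78 Å (bond order 0.09), C2-C7 at 2.41 Å (0.06), H1-N1 at 1.05 Å (0.82), C7-N9 at 1.37 Å (1.16).

Where does the transition state lie? The transition state comes at 29% of the stretch of the path in which the bonds change.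

How high does it stand? The calculation finds a barrier in electronic energy above the complex of the two partners at ωB97M-V/def2-TZVP//B3LYP-D3(BJ)/def2-SVP in the gas phase that comes to 52.3 kcal/mol. Alongside that stands a barrier in electronic energy above the complex of the two partners at B3LYP-D3(BJ)/def2-SVP in the gas phase that comes to 43.6 kcal/mol. The blind forecast of 33.0 kcal/mol for the barrier in electronic energy above the complex of the two partners at B3LYP-D3(BJ)/def2-SVP in the gas phase came out 10.6 kcal/mol too low.

How far have the bonds moved there? The blind forecast that the transition state would be central holds: the four forming and breaking bonds have made 52% of their change in bond order at the transition state, on average: by that measure (under 40% early, over 60% late) it is central; where it lies on the way, in per cent of the stretch, is another measure. At the transition state, H1-N1 and C3-H1 are about equally far along, and C3-H1 is further along than C2-C7 at the transition state.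

Do the bonds change together or one after the other? The blind forecast that H1-N1 would change before C2-C7 along the path holds: along the path C2-C7 lags behind H1-N1. H1-N1 is half changed at 17% of the stretch of the path in which the bonds change, while C2-C7 is half changed at 42% of that stretch. Along the path C2-C7 changes before C7-N9, and C7-N9 is half changed at 62% of the stretch of the path in which the bonds change. On the overall shape of the path, the blind forecast that the path would run in two stages does not hold: along the path the bonds change in one stage.

Now for C2-C7 and C7-N9: at 100% of the stretch of the path in which the bonds change the electronic energy at B3LYP-D3(BJ)/def2-SVP in the gas phase is 12.4 kcal/mol above the complex of the two partners, with C3-H1 at 1.10 Å (bond order 0.94), C2-C7 at 1.55 Å (0.97), H1-N1 at 2.10 Å (0.02), C7-N9 at 2.11 Å (0.15).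

At 100% of that stretch the path is not yet at its end: the energy there lies 23.1 kcal/mol above the minimum at the product end of the path. Overall the step has a reaction energy in electronic energy between the minima at the two ends of the path at B3LYP-D3(BJ)/def2-SVP in the gas phase that comes to -10.7 kcal/mol.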